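The bonds to make and break go by their atom labels in the reaction as drawn: `C[c:2]1[n:3][n:8][cH:5][n:10][n:11]1.CNC(=O)[CH:1]=[CH2:7]>>CNC(=O)[C@H:1]1[C@@H:5]2[N:8]=[N:3][C@@:2](C)([N:11]=[N:10]2)[CH2:7]1`. The step drawn here, read from left to right, is a Diels-Alder reaction of an azine with an alkene. On the left stand two molecules. The azine is a tetrazine, a six-membered ring of C2, N3, N8, C5, N10 and N11, with a methyl group on C2 and a hydrogen on C5. The alkene is an acrylamide: C7 is its methylene end, and C1 carries a hydrogen and the amide carbonyl, whose nitrogen bears a methyl group and a hydrogen. Two bonds have to be made: C2-C7 forms between the methyl-bearing ring carbon and the methylene end, and C5-C1 forms between the ring carbon with the hydrogen and the amide-bearing carbon. No pair of bonded atoms comes apart. C7-C1 drops to a single bond. C2-N3, C2-N11, N8-C5 and N10-C5 each drop to a single bond, N3-N8 rises to a double bond, and N11-N10 rises to a double bond. On the right stands one molecule, a bicyclic adduct. C2 and C5 are its bridgeheads, joined by three bridges of two atoms each: N3-N8, N11-N10 and C7-C1. Both levels are run on one set of geometries, from B3LYP-D3(BJ)/def2-SVP; by reaction energy is meant the difference between the separate, relaxed molecules of the two sides; the energies are electronic, in the gas phase. This step's reaction energy reads -22.7 kcal/mol at B3LYP-D3(BJ)/def2-SVP and -17.2 kcal/mol at B3LYP-D3(BJ)/def2-TZVP; that is a shift of +5.5 kcal/mol. In this class, with 586 steps counted, the median shift is +6.0 kcal/mol and eight of ten fall between +5.1 kcal/mol and +7.5 kcal/mol; this step, one of those counted, lies inside that span. On a further step of the class, the estimate of the reaction energy at B3LYP-D3(BJ)/def2-TZVP is the value at B3LYP-D3(BJ)/def2-SVP plus 6.0 kcal/mol; the margin is 1.5 kcal/mol (how far the span above reaches from its median); that margin is on the change of level alone. Applied to this step, the rule turns -22.7 kcal/mol into -16.7 kcal/mol (plus 6.0 kcal/mol), against -17.2 kcal/mol at B3LYP-D3(BJ)/def2-TZVP, 0.5 kcal/mol away, inside the margin. For steps of this kind the more reliable ωB97M-V/def2-TZVP puts the reaction energy about 10 kcal/mol lower than B3LYP-D3(BJ)/def2-TZVP does, which would make it about -27 kcal/mol for this step.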